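What happens in this step, and how far does its barrier depend on the kind of calculation behind it?

Start with the drawing and with the groups on the atoms that react: `C[C@:4]1([CH:2]=O)[CH:3]=[CH:5][CH:7]=[C:8]1C=O>>C[C:4]1=[C:8](C=O)[CH:7]=[CH:5][C@@H:3]1[CH:2]=O`. On the left, C4 carries a methyl group and a formyl group whose carbon is C2, and its ring neighbour C8 carries a second formyl group. Its other ring neighbour, C3, carries one hydrogen. As drawn, from left to right, this step is a [1,5]-sigmatropic shift of an acyl group around a cyclopentadiene ring.

The ring of the reactant, `C[C@:4]1([CH:2]=O)[CH:3]=[CH:5][CH:7]=[C:8]1C=O`, has five carbons. Four of them are paired in two double bonds, C3-C5 and C7-C8, with the single bond C5-C7 between the pairs. The fifth, C4, has four carbon neighbours: C3, C8, C2 and the methyl carbon.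

Now the step itself. C2-C4 breaks and C2-C3 forms, which carries the formyl group from C4 to the neighbouring ring atom C3; the formyl group itself stays whole, with its hydrogen and its carbon-oxygen double bond. Around the ring, C3-C5 drops to a single bond, C7-C8 drops to a single bond, C5-C7 rises to a double bond and C4-C8 rises to a double bond. The methyl group stays on C4, and the second formyl group stays on C8.

In the product, `C[C:4]1=[C:8](C=O)[CH:7]=[CH:5][C@@H:3]1[CH:2]=O`, the new bond is C2-C3, and the new double bonds are C4-C8 and C5-C7; C3 now bears the formyl group and a hydrogen, and C4 bears the methyl group as its one substituent. C4 is the stereocentre of the reactant, and C3 is the stereocentre of the product.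

Gas phase, electronic energies, barriers from the reactant at its lowest located minimum; the geometries come from B3LYP-D3(BJ)/def2-SVP. Between M06-2X/def2-TZVP and ωB97M-V/def2-TZVP this step's barrier moves by +1.5 kcal/mol: from 13.5 kcal/mol to 15.0 kcal/mol. The class's own record, 136 steps computed alike: a median move of +1.6 kcal/mol, eight of ten from +1.2 kcal/mol to +1.9 kcal/mol: this step lies inside that span. What to allow for on a next step of this class computed alike: 0.4 kcal/mol around the barrier at M06-2X/def2-TZVP with the class's median added, as in eight of ten or more of these steps. This step's own sum, 15.1 kcal/mol, misses its barrier at ωB97M-V/def2-TZVP by 0.1 kcal/mol: within the allowance; with nothing added the two barriers lie 1.5 kcal/mol apart; this step is one of the 136 steps counted.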